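`Cc1ccc(C(C)(C)[S@H+:1][SiH2-:5])cc1`

Which bonds have to be made and broken? Take the labels Si5-H1 and S1-H1 and find them in the reaction as drawn: `Cc1ccc(C(C)(C)[S@H+:1][SiH2-:5])cc1>>Cc1ccc(C(C)(C)[S:1][SiH3:5])cc1`. The step drawn here, read from left to right, is a shift of a hydrogen from sulfur to silicon in the Lewis adduct of a silylene with a single thiol molecule, the second half of the insertion into the S-H bond, computed in the gas phase. What do you have on the left? One molecule, built on a benzene ring that carries a methyl group and, para to it, a carbon with two methyl groups of its own; that carbon holds the sulfur. Now look at the two reacting atoms in this molecule. What sits at S1? A formal plus charge and the hydrogen H1. What sits at Si5? A formal minus charge and two hydrogens, so the reactant is neutral overall, with both charges drawn on neighbouring atoms. And on the right? Again you have one molecule, now a sulfide with a silyl group on its sulfur, and no formal charge appears anywhere in it. S1-H1 is gone, and S1 has no hydrogen left. Si5-H1 is the new bond, and it gives Si5 its third hydrogen. Which atom has changed partners? Just H1: of all the atoms in the drawing, it alone stands on a different neighbour on the right. The formal plus charge at S1 and the formal minus charge at Si5 are both absent from the product as drawn.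
A reaction energy here is the product side's energy less the reactant side's, taken between the reactant and the product, each at its lowest located minimum; in this class one molecule becomes another; a single level serves throughout, B3LYP-D3(BJ)/def2-SVP in the gas phase, for geometries and harmonic frequencies too; each species counts as an ideal gas at 1 atm, 298.15 K; what is called the entropy term is minus the temperature times the change of entropy: plus where entropy is lost, minus where it is gained. The electronic reaction energy of this step, -42.3 kcal/mol, becomes -40.8 kcal/mol in free energy: the correction amounts to +1.5 kcal/mol. By itself the entropy term is +0.9 kcal/mol: no molecule is gained or lost, so almost none of the free motion becomes vibration, or vibration free motion; the rest of the correction, +0.6 kcal/mol, is zero-point energy and thermal enthalpy. Taking every class together, over 17,607 computed steps in which one molecule becomes another, none larger than 26 non-hydrogen atoms, the middle one of the corrections is +0.1 kcal/mol; four in five stay between -1.6 kcal/mol and +3.1 kcal/mol; a step of an unknown class can go by the rule by the count of molecules: its electronic reaction energy alone, with a margin of 3.0 kcal/mol. Taken by itself, this class has 141 counted steps with a median correction of +1.3 kcal/mol, and +0.5 kcal/mol to +2.2 kcal/mol holds four in five; this step lies inside that range. To estimate the reaction energy in free energy of a further step of this class, add 1.3 kcal/mol to its electronic reaction energy and allow a margin of 0.9 kcal/mol, and at least four in five of the counted corrections lie that near the median; what the margin covers is the correction's spread, not the error of a reaction energy; the class's margin, 0.9 kcal/mol, is more than half of its median correction's 1.3 kcal/mol: the class's rule tells the sign of the correction rather than its size. On this step the rule by the count of molecules adds nothing: -42.3 kcal/mol against -40.8 kcal/mol computed, 1.5 kcal/mol apart, inside the count's margin of 3.0 kcal/mol. Worked with the class's median, -42.3 kcal/mol plus 1.3 kcal/mol comes to -41.0 kcal/mol, which lies 0.2 kcal/mol from the computed -40.8 kcal/mol, inside the class's margin of 0.9 kcal/mol; here the class's rule comes nearer.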